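Take this step as drawn: `CN(C)C(=O)[C:4]([C:3](C)=[CH2:6])=[N+:2]=[N-:8]>>CN(C)C(=O)[C:4]1=[C:3](C)[CH2:6][N:8]=[N:2]1`. The diazo carbon C4 carries the dimethylamide group, and its neighbour C3 carries a methyl group and the methylene end C6. The two ends of this chain are C6 and the terminal nitrogen N8. When C6-N8 forms, a five-membered ring closes through C4, C3, C6, N8 and N2. In the same step, C3-C4 rises to a double bond, and C6-C3 and C4-N2 each drop to a single bond. No hydrogen moves: C6 is a methylene carbon on both sides, and the methyl group stays on C3. The dimethylamide group stays on C4. As drawn, from left to right, this step is a 1,5-electrocyclisation of a vinyldiazo compound to a 3H-pyrazole.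

The saddle point and the minima on both sides were optimised at B3LYP-D3(BJ)/def2-SVP, and each other level is a single point on those structures. A barrier quoted for this ring closure belongs to a level, and there are three levels here. How high is the barrier at each of them? How much energy comes out when the ring is made? And how far apart do the values sit?

Here the level is B3LYP-D3(BJ)/def2-SVP in the gas phase, energies are told in electronic energy and a barrier is measured from the reactant at its lowest located minimum, save where something else is named. Closing the ring from the open diazo compound takes a barrier of 24.7 kcal/mol above the reactant at its lowest located minimum, in electronic energy at B3LYP-D3(BJ)/def2-SVP in the gas phase. The first single point gives a barrier of 28.4 kcal/mol above the reactant at its lowest located minimum, in electronic energy at M06-2X/6-311+G(d,p)//B3LYP-D3(BJ)/def2-SVP in the gas phase. The second single point gives a barrier of 24.6 kcal/mol above the reactant at its lowest located minimum, in electronic energy at PBE0-D3(BJ)/def2-TZVP//B3LYP-D3(BJ)/def2-SVP in the gas phase.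

Now the finished ring, set against the open diazo compound. The optimised structures have a reaction energy of -8.8 kcal/mol between the reactant and the product, each at its lowest located minimum, in electronic energy at B3LYP-D3(BJ)/def2-SVP in the gas phase. The first single point returns a reaction energy of -11.6 kcal/mol between the reactant and the product, each at its lowest located minimum, in electronic energy at M06-2X/6-311+G(d,p)//B3LYP-D3(BJ)/def2-SVP in the gas phase. The second single point returns a reaction energy of -13.3 kcal/mol between the reactant and the product, each at its lowest located minimum, in electronic energy at PBE0-D3(BJ)/def2-TZVP//B3LYP-D3(BJ)/def2-SVP in the gas phase.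

Back to the barrier for this one saddle point, and to the gap between levels. With B3LYP-D3(BJ)/def2-SVP as the reference, M06-2X/6-311+G(d,p)//B3LYP-D3(BJ)/def2-SVP gives a barrier, counted from the reactant at its lowest located minimum, that is 3.7 kcal/mol higher, in electronic energy in the gas phase. The last comparison concerns the other single point. With B3LYP-D3(BJ)/def2-SVP as the reference, PBE0-D3(BJ)/def2-TZVP//B3LYP-D3(BJ)/def2-SVP moves the barrier, counted from the reactant at its lowest located minimum, by no more than 0.1 kcal/mol, in electronic energy in the gas phase: the two values count as about the same.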